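`CC(=O)/[CH:3]=[CH:7]/[CH:4]=[CH2:9].COC(=O)[CH:2]=[O:1]`

Before any energy is quoted, what has to happen to the atoms? Two bonds are made: C9-C2 forms and C3-O1 forms. The other four changes lie between them. C9-C4 drops to a single bond, C7-C3 drops to a single bond, C2-O1 drops to a single bond, and C4-C7 rises to a double bond. The whole step is `CC(=O)/[CH:3]=[CH:7]/[CH:4]=[CH2:9].COC(=O)[CH:2]=[O:1]>>COC(=O)[C@@H:2]1[CH2:9][CH:4]=[CH:7][C@@H:3](C(C)=O)[O:1]1`.

Who brings what? The four-carbon chain C3, C7, C4, C9 belongs to `CC(=O)/[CH:3]=[CH:7]/[CH:4]=[CH2:9]`, where C3 carries the acetyl group and C9 is the methylene end. The aldehyde unit C2, O1 belongs to `COC(=O)[CH:2]=[O:1]`, where C2 carries the methyl ester group. In the product `COC(=O)[C@@H:2]1[CH2:9][CH:4]=[CH:7][C@@H:3](C(C)=O)[O:1]1` the oxygen O1 links C2 and C3. At the saddle point the reacting atoms form a ring of six atoms, and its shape is exo.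

Where do the structures come from? The saddle point and the minima on both sides were optimised at B3LYP-D3(BJ)/def2-SVP in the gas phase; each of the other levels is a single point on those geometries. A convention is needed before an energy appears: unless something else is named, an energy here is an electronic energy at B3LYP-D3(BJ)/def2-SVP in the gas phase, and a barrier is counted from the separated molecules.

How high is the climb at the level of the geometries? The calculation gives a barrier of 15.3 kcal/mol in electronic energy above the separated molecules at B3LYP-D3(BJ)/def2-SVP in the gas phase.

What does the same functional give in its two other settings? For the one, the calculation gives a barrier of 23.8 kcal/mol in electronic energy above the separated molecules at B3LYP/6-31G(d)//B3LYP-D3(BJ)/def2-SVP in the gas phase. For the other, it gives a barrier of 24.2 kcal/mol in electronic energy above the separated molecules at B3LYP/def2-SVP//B3LYP-D3(BJ)/def2-SVP in the gas phase.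

And the three other functionals? The next single point gives a barrier of 20.2 kcal/mol in electronic energy above the separated molecules at M06-2X/def2-TZVP//B3LYP-D3(BJ)/def2-SVP in the gas phase. Then comes a barrier of 15.7 kcal/mol in electronic energy above the separated molecules at PBE0-D3(BJ)/def2-TZVP//B3LYP-D3(BJ)/def2-SVP in the gas phase. The remaining one gives a barrier of 22.3 kcal/mol in electronic energy above the separated molecules at ωB97X-D/def2-TZVP//B3LYP-D3(BJ)/def2-SVP in the gas phase.

What about the energy between the two sides? At the level of the geometries the calculation gives a reaction energy of -29.5 kcal/mol in electronic energy between the separate, relaxed molecules of the two sides at B3LYP-D3(BJ)/def2-SVP in the gas phase. The two related single points give a reaction energy of -20.2 kcal/mol in electronic energy between the separate, relaxed molecules of the two sides at B3LYP/6-31G(d)//B3LYP-D3(BJ)/def2-SVP in the gas phase and a reaction energy of -21.6 kcal/mol in electronic energy between the separate, relaxed molecules of the two sides at B3LYP/def2-SVP//B3LYP-D3(BJ)/def2-SVP in the gas phase. Among the other functionals the calculation gives a reaction energy of -31.5 kcal/mol in electronic energy between the separate, relaxed molecules of the two sides at M06-2X/def2-TZVP//B3LYP-D3(BJ)/def2-SVP in the gas phase. It also gives a reaction energy of -32.5 kcal/mol in electronic energy between the separate, relaxed molecules of the two sides at PBE0-D3(BJ)/def2-TZVP//B3LYP-D3(BJ)/def2-SVP in the gas phase and a reaction energy of -28.3 kcal/mol in electronic energy between the separate, relaxed molecules of the two sides at ωB97X-D/def2-TZVP//B3LYP-D3(BJ)/def2-SVP in the gas phase.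

How much, then, does the barrier move against the level of the geometries, taken in the same order? By the calculation, going from B3LYP-D3(BJ)/def2-SVP to B3LYP/6-31G(d)//B3LYP-D3(BJ)/def2-SVP, in electronic energy in the gas phase, raises the barrier, counted from the separated molecules, by 8.5 kcal/mol. Likewise, going from B3LYP-D3(BJ)/def2-SVP to B3LYP/def2-SVP//B3LYP-D3(BJ)/def2-SVP, in electronic energy in the gas phase, raises the barrier, counted from the separated molecules, by 8.8 kcal/mol. For the next functional, going from B3LYP-D3(BJ)/def2-SVP to M06-2X/def2-TZVP//B3LYP-D3(BJ)/def2-SVP, in electronic energy in the gas phase, raises the barrier, counted from the separated molecules, by 4.9 kcal/mol. Next, going from B3LYP-D3(BJ)/def2-SVP to PBE0-D3(BJ)/def2-TZVP//B3LYP-D3(BJ)/def2-SVP, in electronic energy in the gas phase, moves the barrier, counted from the separated molecules, by 0.4 kcal/mol, which counts as about the same. Finally, going from B3LYP-D3(BJ)/def2-SVP to ωB97X-D/def2-TZVP//B3LYP-D3(BJ)/def2-SVP, in electronic energy in the gas phase, raises the barrier, counted from the separated molecules, by 7.0 kcal/mol.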